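`O=[C:3]=[CH:5]C(F)(F)F.CCO[CH:8]=[CH2:2]`

The trifluoromethyl group stands on C5 and the ethoxy group on C8 in the reaction as drawn: `O=[C:3]=[CH:5]C(F)(F)F.CCO[CH:8]=[CH2:2]>>CCO[C@H:8]1[C@H:5](C(F)(F)F)[C:3](=O)[CH2:2]1`.

The step drawn here, read from left to right, is a [2+2] cycloaddition of a ketene with an alkene to a cyclobutanone.

What is each molecule? In the ketene, C3 is the central carbon, doubly bonded to the oxygen on one side and to C5 on the other. C5 carries one hydrogen beside the trifluoromethyl group. In the alkene, a double bond joins C8, which carries one hydrogen and the ethoxy group, to C2, a methylene end.

Which bonds change? Two bonds form. C5-C8 forms between the two carbons that bear the substituents, and C3-C2 forms between the central carbon of the ketene and the methylene end. C5-C3 drops to a single bond, and C2-C8 drops to a single bond.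

What is new in the product? It holds a new four-membered carbon ring. In that ring C3 is a ketone carbon between C2 and C5, while C5 and C8 are drawn as stereocentres, each bearing its group and one hydrogen.

In this class two molecules meet at the saddle point; level, geometries and harmonic frequencies: B3LYP-D3(BJ)/def2-SVP, gas phase; both barriers count from the separated molecules.

No vibration is ever at rest; what all of them keep at absolute zero is the zero-point energy, and its change enters the barrier.

With zero-point energy the barrier of this step reads 12.7 kcal/mol, in electronic energy 11.0 kcal/mol: they differ by the correction, +1.7 kcal/mol.

The class is counted over 80 steps: their median correction is +1.4 kcal/mol, and four in five of them fall between +0.9 kcal/mol and +1.9 kcal/mol; the step told here lies inside that range.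

Adding 1.4 kcal/mol to the electronic barrier of each of these steps gave the one with zero-point energy to within 0.5 kcal/mol in at least four cases in five: the margin to keep.

The rule's answer for this step is 12.4 kcal/mol, the calculated barrier 12.7 kcal/mol; they part by 0.3 kcal/mol: inside the margin.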